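In the step `C[C:1]1=[CH:8][CH:6]=[CH:9]CC1.CC(=O)[C:3]#[CH:4]>>CC(=O)[C:3]1=[CH:4][C@H:9]2CC[C@:1]1(C)[CH:8]=[CH:6]2`, a methyl group sits on C1, at one end of the chain of four carbons C1, C8, C6 and C9, and an acetyl group sits on C3 of the alkyne. C9, at the other end, carries a hydrogen and is joined to a ring methylene, and C4, the alkyne terminus, carries a hydrogen. Two bonds form, C1-C3 and C9-C4. C1-C8 and C6-C9 drop to single bonds, C3-C4 drops from a triple to a double bond, and C8-C6 rises to a double bond. As drawn, from left to right, this step is a Diels-Alder reaction with an alkyne as the dienophile. Turning an acyl group about its bond to the alkyne carbon can give more than one saddle point, and only one of them is given here, so its barrier is not shown to be the lowest; in a check of twelve reactions of ester and ketone alkynes (b3lyp-d3bj with def2-svp, three starts each, one group turned) two or three were found, the next about as high as the lowest on ten.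

How high, then, is the barrier of the saddle point given here? Which kind of energy is meant, and from which zero is it counted? An answer starts from a convention. Unless the sentence names something else, read every energy as electronic energy at ωB97M-V/def2-TZVP on geometries from B3LYP-D3(BJ)/def2-SVP in the gas phase and every barrier as measured from the separated molecules. For this saddle point the calculation finds a barrier of 15.8 kcal/mol at ωB97M-V/def2-TZVP//B3LYP-D3(BJ)/def2-SVP in the gas phase, in electronic energy, above the separated molecules.

That figure is bare electronic energy, and the vibrations of the molecules come next. Zero-point energy is the vibrational energy that a molecule retains even in its vibrational ground state. With that term included, the calculation has a barrier of 17.3 kcal/mol at ωB97M-V/def2-TZVP//B3LYP-D3(BJ)/def2-SVP in the gas phase, in electronic energy with zero-point energy, above the separated molecules. The enthalpy comes next, with a barrier of 16.7 kcal/mol at ωB97M-V/def2-TZVP//B3LYP-D3(BJ)/def2-SVP in the gas phase, in enthalpy, above the separated molecules. Passing to free energy, the saddle point stands at a barrier of 30.4 kcal/mol at ωB97M-V/def2-TZVP//B3LYP-D3(BJ)/def2-SVP in the gas phase, in free energy (harmonic, 1 atm), above the separated molecules. With the low modes treated after Grimme, the value becomes a barrier of 31.1 kcal/mol at ωB97M-V/def2-TZVP//B3LYP-D3(BJ)/def2-SVP in the gas phase, in free energy (low modes after Grimme, 1 atm), above the separated molecules. The standard state is the remaining choice, and each of these two free energies has its counterpart. The first is a barrier of 28.5 kcal/mol at ωB97M-V/def2-TZVP//B3LYP-D3(BJ)/def2-SVP in the gas phase, in free energy (harmonic, 1 M), above the separated molecules. The second is a barrier of 29.2 kcal/mol at ωB97M-V/def2-TZVP//B3LYP-D3(BJ)/def2-SVP in the gas phase, in free energy (low modes after Grimme, 1 M), above the separated molecules.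

Every figure so far starts from the two separated molecules. The two partners also form a complex, a minimum that gives a zero of its own. From that zero the calculation finds a barrier of 21.1 kcal/mol at ωB97M-V/def2-TZVP//B3LYP-D3(BJ)/def2-SVP in the gas phase, in electronic energy, above the complex of the two partners. Free energy from the same zero comes out as a barrier of 23.3 kcal/mol at ωB97M-V/def2-TZVP//B3LYP-D3(BJ)/def2-SVP in the gas phase, in free energy (low modes after Grimme, 1 M), above the complex of the two partners.

How far apart do the two zeros lie? As for that distance, counted from the complex of the two partners the barrier in electronic energy at B3LYP-D3(BJ)/def2-SVP in the gas phase is 7.7 kcal/mol higher than counted from the separated molecules. The depth of the complex is no sharp number here: in a double-zeta basis close partners borrow each other's basis functions, and that lowers both the complex and the transition state by a few kcal/mol against the separated molecules.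

Where does the step lead? The step shows a -45.5 kcal/mol reaction energy at B3LYP-D3(BJ)/def2-SVP in the gas phase, in electronic energy, between the minima at the two ends of the path. The path has a -47.6 kcal/mol reaction energy at ωB97M-V/def2-TZVP//B3LYP-D3(BJ)/def2-SVP in the gas phase, in electronic energy, between the minima at the two ends of the path.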